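A: Start with what is drawn, labels on the reacting atoms: `C(C)(C)Cc1ccc(cc1)CN1C[C@H](NS(c2ccc([C:8]#[CH:7])cc2)(=O)=O)CC1.c1(ccc(C[N:2]=[N+:1]=[N-:3])cc1)F>>O=S(N[C@H]1CN(CC1)Cc1ccc(CC(C)C)cc1)(c1ccc(-[c:8]2[cH:7][n:2](Cc3ccc(F)cc3)[n:1][n:3]2)cc1)=O`.

B: What do we have on each side?

A: The reaction is a cycloaddition of an azide to a terminal alkyne that gives the 1,4-triazole.

B: Which atoms matter?

A: In the substrate the alkyne sits on a benzene ring, para to the sulfonyl group. C7 is the terminal carbon with its hydrogen, and C8 is the carbon bonded to the ring. The fluorobenzyl azide has the chain N2, N1, N3, with N2 bonded to the benzylic methylene carbon and N3 terminal. As drawn, C7-N2 and C8-N3 form, and the product has a ring of C7, C8, N3, N1 and N2.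

B: What could be said of the barrier from that alone?

A: The forecaster was shown the drawings, the bonds that change, the method and the questions, but no number. It reasoned that bending the linear azide and distorting the alkyne would be the main cost. It argued that early bond formation should repay little of this. The forecaster assumed that the sulfonamide group would leave the alkyne slightly electron-poor. It expected the aryl ring to stabilise developing polarisation at C8. It judged that these effects should lower the barrier only modestly, since neither frontier orbital interaction should dominate with an ambiphilic azide. It also expected a penalty from contacts between the partners that would be given up in the tightly oriented transition state.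

B: And the two forming bonds?

A: The forecaster reasoned that C7 would be easy to approach, since it should carry only hydrogen. It thought N2 would be the more nucleophilic end of the azide. It expected the bond to the terminal carbon to be further along, with developing charge and radical-like character placed on C8 next to the aryl ring. It expected C8-N3 to be the longer bond, since C8 should keep its conjugation with the ring.

B: Now the calculation. What are the terms?

A: Barriers count from the complex of both partners, as gas-phase electronic energy. Energies and coordinates stem from OrbMol v2, a neural network potential. The potential imitates ωB97M-V/def2-TZVPD. Geometries and energies both include a correction from a small network trained on like steps at the potential's target DFT level.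

B: How high does the barrier lie?

A: The calculation yields a 22.9 kcal/mol barrier. The blind forecast of 22.0 kcal/mol for the barrier turned out 0.9 kcal/mol too low. The barrier starts from a single arrangement and conformer of the partners, and a lower one is not ruled out.

B: And the energy balance of the step?

A: The step carries a -73.2 kcal/mol reaction energy, between the path's two minima.

B: How far have the bonds changed at the transition state?

A: The charges and the Wiberg bond orders are those of GFN2-xTB. The two new bonds show a bond order of 0.27 for C7-N2 at the saddle and a bond order of 0.24 for C8-N3. In the alkyne and azide units, the computed structure shows a bond order of 2.54 for C7-C8, a bond order of 1.46 for N2-N1 and a bond order of 2.11 for N1-N3.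

B: What are the distances, then?

A: The finished triazole ring has a C7-N2 length of 1.35 Å at the path's end and C8-N3 measuring 1.36 Å at the end of the path. For the saddle point itself, the computed geometry has a C7-N2 distance of 2.10 Å at the saddle. The guess of 2.10 Å for C7-N2 turned out right to the printed digit.

B: And its partner bond?

A: The same geometry has C8-N3 at 2.21 Å in the transition state. The guess of 2.24 Å for C8-N3 ended up 0.03 Å too long.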